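`[CH:7]#[CH:2].c1ccc(O[BH:3]Oc2ccccc2)cc1`

Boron B3 carries two phenoxy groups and one hydrogen, H3, while the two carbons of acetylene, C7 and C2, are joined by a triple bond and each carry one hydrogen of their own. The step as drawn is `[CH:7]#[CH:2].c1ccc(O[BH:3]Oc2ccccc2)cc1>>c1ccc(O[B:3](Oc2ccccc2)[CH:7]=[CH2:2])cc1`. As drawn, from left to right, this step is a hydroboration of an alkyne by a free monomeric borane, boron and hydrogen adding to one side over four centres. Comparing the two sides, C7-B3 forms and C2-H3 forms, while B3-H3 breaks. C7-C2 is drawn triple on the left and double on the right. The saddle point and the minima on both sides were optimised at B3LYP-D3(BJ)/def2-SVP in gas phase, and every other level here is a single point on those structures. How high is the barrier at the geometry's own level? What reaction energy goes with it? How far do these two numbers differ from level to level? What follows is electronic energy at B3LYP-D3(BJ)/def2-SVP in the gas phase, with each barrier counted from the separated molecules, wherever nothing else is named. For the passage over the saddle point, the calculation gives a barrier that comes to 22.9 kcal/mol in electronic energy above the separated molecules at B3LYP-D3(BJ)/def2-SVP in the gas phase. The step as a whole comes with a reaction energy of -55.0 kcal/mol in electronic energy between the separate, relaxed molecules of the two sides at B3LYP-D3(BJ)/def2-SVP in the gas phase.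

The single points begin with a barrier that comes to 30.6 kcal/mol in electronic energy above the separated molecules at B3LYP/6-31G(d)//B3LYP-D3(BJ)/def2-SVP in the gas phase. Beside it stands a reaction energy of -51.2 kcal/mol in electronic energy between the separate, relaxed molecules of the two sides at B3LYP/6-31G(d)//B3LYP-D3(BJ)/def2-SVP in the gas phase. In electronic energy in the gas phase, the change from B3LYP-D3(BJ)/def2-SVP to B3LYP/6-31G(d)//B3LYP-D3(BJ)/def2-SVP raises the barrier, counted from the separated molecules, by 7.7 kcal/mol. The next level uses the same basis set and brings a barrier that comes to 24.5 kcal/mol in electronic energy above the separated molecules at B3LYP-D3(BJ)/6-31G(d)//B3LYP-D3(BJ)/def2-SVP in the gas phase. The whole step there comes with a reaction energy of -55.6 kcal/mol in electronic energy between the separate, relaxed molecules of the two sides at B3LYP-D3(BJ)/6-31G(d)//B3LYP-D3(BJ)/def2-SVP in the gas phase. In electronic energy in the gas phase, the change from B3LYP-D3(BJ)/def2-SVP to B3LYP-D3(BJ)/6-31G(d)//B3LYP-D3(BJ)/def2-SVP raises the barrier, counted from the separated molecules, by 1.6 kcal/mol.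

A different functional and a different basis set appear together in a barrier that comes to 26.4 kcal/mol in electronic energy above the separated molecules at M06-2X/def2-TZVP//B3LYP-D3(BJ)/def2-SVP in the gas phase. Its counterpart for the whole step is a reaction energy of -48.7 kcal/mol in electronic energy between the separate, relaxed molecules of the two sides at M06-2X/def2-TZVP//B3LYP-D3(BJ)/def2-SVP in the gas phase. In electronic energy in the gas phase, the change from B3LYP-D3(BJ)/def2-SVP to M06-2X/def2-TZVP//B3LYP-D3(BJ)/def2-SVP raises the barrier, counted from the separated molecules, by 3.5 kcal/mol.

Two levels remain, and they share one functional and differ in basis set. The one with the basis set of the geometry's own level yields a barrier that comes to 16.3 kcal/mol in electronic energy above the separated molecules at PBE0-D3(BJ)/def2-SVP//B3LYP-D3(BJ)/def2-SVP in the gas phase. For the two sides it yields a reaction energy of -59.6 kcal/mol in electronic energy between the separate, relaxed molecules of the two sides at PBE0-D3(BJ)/def2-SVP//B3LYP-D3(BJ)/def2-SVP in the gas phase. In electronic energy in the gas phase, the change from B3LYP-D3(BJ)/def2-SVP to PBE0-D3(BJ)/def2-SVP//B3LYP-D3(BJ)/def2-SVP lowers the barrier, counted from the separated molecules, by 6.6 kcal/mol. The remaining level gives a barrier that comes to 21.1 kcal/mol in electronic energy above the separated molecules at PBE0-D3(BJ)/def2-TZVP//B3LYP-D3(BJ)/def2-SVP in the gas phase. The whole step at that point of the series comes with a reaction energy of -55.4 kcal/mol in electronic energy between the separate, relaxed molecules of the two sides at PBE0-D3(BJ)/def2-TZVP//B3LYP-D3(BJ)/def2-SVP in the gas phase. In electronic energy in the gas phase, the change from B3LYP-D3(BJ)/def2-SVP to PBE0-D3(BJ)/def2-TZVP//B3LYP-D3(BJ)/def2-SVP lowers the barrier, counted from the separated molecules, by 1.8 kcal/mol.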